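`CC[C:8](C)=[N+:2]=[N-:1].C1[CH:6]=[CH:9]1`

I start with the bonds. C8-C6 forms. N1-C9 forms. These are the two new bonds, and nothing breaks outright. The partners are `CC[C:8](C)=[N+:2]=[N-:1]` and `C1[CH:6]=[CH:9]1`. The product is `CC[C@:8]1(C)[N:2]=[N:1][C@@H:9]2C[C@H:6]12`.

I read the first partner. C8 carries an ethyl group and a methyl group, and it is drawn with a double bond to N2. N2 bears the formal positive charge, N1 the formal negative charge, and N1 is the open end of the chain. C8, N2 and N1 make a chain of three atoms.

I read the second partner. It is a ring of three carbons. C6 and C9 share the drawn double bond, and a methylene group bridges them.

Now I join the ends. C8 goes to C6. N1 goes to C9. C8-N2 drops to a single bond. C6-C9 drops to a single bond. In the product N2 and N1 are drawn with a double bond and no formal charges. The small carbon ring stays, so the product has two rings that share the C6-C9 edge. At the transition state the reacting atoms C8, N2, N1, C9 and C6 form a ring of five atoms.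

What is open? How many stages does the path have? Where on it does the transition state lie? How long are the two new bonds there? How high is the barrier?

I fix my conventions so that every number means one thing. For the energies, the level is B3LYP-D3(BJ)/def2-SVP in the gas phase and the energies are given in electronic energy, unless something else is named; a barrier is counted from the complex of the two partners. For the bonds, by bond order is meant the Wiberg bond order in the IAO basis, by charge the IAO charge.

The number of stages is settled at once: the path has a single stage.

I walk the path from the reactant end. I watch the two gaps, C8 to C6 and N1 to C9, and the energy beside them. Near the start, at 2% of the stretch of the path in which the bonds change the electronic energy at B3LYP-D3(BJ)/def2-SVP in the gas phase is 3.8 kcal/mol above the complex of the two partners, with C8-C6 at 2.62 Å (bond order 0.07), N1-C9 at 2.68 Å (0.07).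

I keep my eyes on the same two gaps. The next thing to find is the top of the profile. In the calculation, the transition state lies at 27% of the stretch of the path in which the bonds change. By the progress of the bonds, judged by how far the bond changes have come, the transition state is early.

I stop at that point and look at both contacts again. Here at 27% of the stretch of the path in which the bonds change the electronic energy at B3LYP-D3(BJ)/def2-SVP in the gas phase is 7.7 kcal/mol above the complex of the two partners, with C8-C6 at 2.32 Å (bond order 0.26), N1-C9 at 2.43 Å (0.21).

Now the height. How far along is each new bond at its midpoint, though? For the carbon-carbon contact, C8-C6 is half changed at 42% of the stretch of the path in which the bonds change. For the nitrogen-carbon contact, N1-C9 is half changed at 51% of that stretch.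

Back to the height, which I take from the path's own top. The optimised saddle point gives a barrier of 7.7 kcal/mol in electronic energy above the complex of the two partners at B3LYP-D3(BJ)/def2-SVP in the gas phase. On the same geometry, the second level yields a barrier of 9.3 kcal/mol in electronic energy above the complex of the two partners at ωB97M-V/def2-TZVP//B3LYP-D3(BJ)/def2-SVP in the gas phase.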